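What barrier and what reaction energy does the step below have at each level of theory applied to its geometries, and how far does each barrier stand from the one at the level of those geometries?

The ring in which the bonds change exists at the saddle point of `CO[Si](OC)(OC)/[CH:3]=[CH:5]\[O:8][CH2:7][CH:9]=[CH2:4]>>CO[Si](OC)(OC)[C@H:3]([CH2:4][CH:9]=[CH2:7])[CH:5]=[O:8]`: it holds the six reacting atoms C3, C5, O8, C7, C9 and C4, and its shape is a chair. Read along the reactant, C3 carries the trimethoxysilyl group and a double bond to C5, C5 is joined to O8, O8 to C7 and C7 to C9, and C9 has a double bond to C4. Set the two sides as drawn against each other: C3-C4 forms and O8-C7 breaks. C5-O8 rises to a double bond, and C7-C9 rises to a double bond. C3-C5 drops to a single bond, and C9-C4 drops to a single bond. The step drawn here, read from left to right, is a Claisen-type [3,3]-sigmatropic rearrangement of an allyl vinyl or allyl aryl ether, sulfide or amine.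

The saddle point and the minima on both sides were optimised at B3LYP-D3(BJ)/def2-SVP in the gas phase, and every other level is a single point on those geometries. How high is the barrier there, and what does each single point give? The level is B3LYP-D3(BJ)/def2-SVP in the gas phase, the energies are given in electronic energy and a barrier is counted from the reactant at its lowest located minimum, unless something else is named.

The molecule has to cross a 25.4 kcal/mol barrier above the reactant at its lowest located minimum, in electronic energy at B3LYP-D3(BJ)/def2-SVP in the gas phase. The first single point gives a 27.9 kcal/mol barrier above the reactant at its lowest located minimum, in electronic energy at B3LYP/6-31G(d)//B3LYP-D3(BJ)/def2-SVP in the gas phase. The next two share a functional and differ in basis set. One of them gives a 31.9 kcal/mol barrier above the reactant at its lowest located minimum, in electronic energy at M06-2X/6-31G(d)//B3LYP-D3(BJ)/def2-SVP in the gas phase. The other gives a 33.0 kcal/mol barrier above the reactant at its lowest located minimum, in electronic energy at M06-2X/def2-TZVP//B3LYP-D3(BJ)/def2-SVP in the gas phase. Two further functionals close the list. The calculation puts a 31.7 kcal/mol barrier above the reactant at its lowest located minimum, in electronic energy at ωB97M-V/def2-TZVP//B3LYP-D3(BJ)/def2-SVP in the gas phase beside the previous entries. The final entry is a 31.1 kcal/mol barrier above the reactant at its lowest located minimum, in electronic energy at ωB97X-D/6-311+G(d,p)//B3LYP-D3(BJ)/def2-SVP in the gas phase.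

What about the other end of the path, where the aldehyde group of the product stands? The step comes out with a -15.4 kcal/mol reaction energy between the reactant and the product, each at its lowest located minimum, in electronic energy at B3LYP-D3(BJ)/def2-SVP in the gas phase. The first single point has a -14.3 kcal/mol reaction energy between the reactant and the product, each at its lowest located minimum, in electronic energy at B3LYP/6-31G(d)//B3LYP-D3(BJ)/def2-SVP in the gas phase. The pair that shares a functional has a -14.6 kcal/mol reaction energy between the reactant and the product, each at its lowest located minimum, in electronic energy at M06-2X/6-31G(d)//B3LYP-D3(BJ)/def2-SVP in the gas phase. Its second member has a -13.2 kcal/mol reaction energy between the reactant and the product, each at its lowest located minimum, in electronic energy at M06-2X/def2-TZVP//B3LYP-D3(BJ)/def2-SVP in the gas phase. The two remaining functionals open with a -15.5 kcal/mol reaction energy between the reactant and the product, each at its lowest located minimum, in electronic energy at ωB97M-V/def2-TZVP//B3LYP-D3(BJ)/def2-SVP in the gas phase. The list ends on a -17.6 kcal/mol reaction energy between the reactant and the product, each at its lowest located minimum, in electronic energy at ωB97X-D/6-311+G(d,p)//B3LYP-D3(BJ)/def2-SVP in the gas phase.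

How far does each single point stand from the barrier at the level of the geometries? Taking them in the same order, going from B3LYP-D3(BJ)/def2-SVP to B3LYP/6-31G(d)//B3LYP-D3(BJ)/def2-SVP, in electronic energy in the gas phase, raises the barrier, counted from the reactant at its lowest located minimum, by 2.5 kcal/mol. For the pair that shares a functional, going from B3LYP-D3(BJ)/def2-SVP to M06-2X/6-31G(d)//B3LYP-D3(BJ)/def2-SVP, in electronic energy in the gas phase, raises the barrier, counted from the reactant at its lowest located minimum, by 6.5 kcal/mol, and going from B3LYP-D3(BJ)/def2-SVP to M06-2X/def2-TZVP//B3LYP-D3(BJ)/def2-SVP, in electronic energy in the gas phase, raises the barrier, counted from the reactant at its lowest located minimum, by 7.6 kcal/mol. For the two remaining functionals, going from B3LYP-D3(BJ)/def2-SVP to ωB97M-V/def2-TZVP//B3LYP-D3(BJ)/def2-SVP, in electronic energy in the gas phase, raises the barrier, counted from the reactant at its lowest located minimum, by 6.3 kcal/mol, and going from B3LYP-D3(BJ)/def2-SVP to ωB97X-D/6-311+G(d,p)//B3LYP-D3(BJ)/def2-SVP, in electronic energy in the gas phase, raises the barrier, counted from the reactant at its lowest located minimum, by 5.7 kcal/mol.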